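`C/[CH:10]=[CH:9]/C.C[C:4](=[O:7])[O:6][OH:1]>>C[C@@H:10]1[C@@H:9](C)[O:1]1.C[C:4]([OH:7])=[O:6]` and `C/[CH:10]=[CH:9]/C(F)(F)F.C[C:4](=[O:7])[O:6][OH:1]>>C[C@@H:10]1[C@@H:9](C(F)(F)F)[O:1]1.C[C:4]([OH:7])=[O:6]`.

The pair shown is made of two reactions of a single class: from left to right as drawn, an epoxidation of an alkene by a peracid (the Prilezhaev reaction) each time.

The single change between the two reactions is the group on C9: a methyl group in the methyl member, a trifluoromethyl group in the trifluoromethyl member. The left-hand side of each reaction holds two molecules. One is an alkene with C10 and C9 joined by a double bond, a methyl group on C10 and the varied group on C9. The other is the peracid, in which C4 carries a double bond to O7 and a single bond to O6, while O6 is bonded to O1 and O1 bears H1. The right-hand side of each reaction holds a three-membered epoxide ring and a carboxylic acid. Three bonds are new there: C10-O1 and C9-O1 form and close the ring around O1, and H1-O7 forms in the acid. Two bonds are gone: O1-H1 breaks and O1-O6 breaks. C10-C9 drops to a single bond, C4-O7 drops to a single bond, and O6-C4 rises to a double bond. The varied group stands directly on C9, an atom whose bonds change, as a substituent of an alkene carbon on the left-hand side and of a ring carbon on the right-hand side.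

A reaction energy is, for both members, the difference between the separate, relaxed molecules of the two sides, left-hand side subtracted from right-hand side; reaction energies are ranked with their signs, the more negative being the lower, and not ranked at 1.0 kcal/mol or less apart; at neither level is a structure relaxed again: reactants and products stand as optimised at B3LYP-D3(BJ)/def2-SVP; gas phase and electronic energy are common to the four reaction energies.

Taken at B3LYP-D3(BJ)/def2-SVP, the reaction energy is -50.1 kcal/mol in the methyl member's case and -47.7 kcal/mol in the trifluoromethyl member's; the methyl member's reaction energy is the lower of the two, by 2.4 kcal/mol.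

For the reaction energy at B3LYP-D3(BJ)/def2-TZVP the calculation returns -47.7 kcal/mol for the methyl member and -44.6 kcal/mol for the trifluoromethyl member; the difference comes to 3.1 kcal/mol, and the lower value belongs to the methyl member.

The difference, the trifluoromethyl member's reaction energy less the methyl member's, is what a formal exchange would cost or give: the trifluoromethyl member's reaction forwards together with the methyl member's backwards.

From B3LYP-D3(BJ)/def2-SVP to B3LYP-D3(BJ)/def2-TZVP, +2.4 kcal/mol is the shift of the methyl member's reaction energy and +3.1 kcal/mol that of the trifluoromethyl member's; the difference between the two changes by 0.7 kcal/mol, from +2.4 kcal/mol to +3.1 kcal/mol.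

For 570 pairs from 412 reactions of the class, the median sizes are 2.9 kcal/mol for the shift of a reaction energy and 0.2 kcal/mol for the change of a difference; in eight pairs out of ten the change stays at 0.5 kcal/mol or less; a lower member can be named at B3LYP-D3(BJ)/def2-SVP in 314 pairs: at B3LYP-D3(BJ)/def2-TZVP the same member is lower in 302, the other in none, and the call is too close in 12; that count includes this pair.

If a further pair from the class is to be judged, take the difference at B3LYP-D3(BJ)/def2-TZVP to be its value at B3LYP-D3(BJ)/def2-SVP: within 0.5 kcal/mol of that value eight times out of ten; in 302 of the 314 ranked pairs the lower member stays the same; one reaction energy alone shifts by 2.9 kcal/mol in the median, at least double the 0.2 kcal/mol of a difference; the 0.5 kcal/mol reflects how the differences scatter, not how accurate either level is.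

This pair: a change of 0.7 kcal/mol in the difference, outside the 0.5 kcal/mol that covers eight pairs in ten; at B3LYP-D3(BJ)/def2-SVP as at B3LYP-D3(BJ)/def2-TZVP, the lower reaction energy belongs to the methyl member.

How often such an estimate holds was counted on some computed cases of the class; for further cases it may hold less often.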